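Start with the groups on the reacting atoms, and keep the drawing in front of you: `[BH3-:5][NH3+:4].c1ccc([C:6](C2CC2)=[O:9])nc1>>[BH2:5][NH2:4].c1ccc([C@H:6](C2CC2)[OH:9])nc1`. The step drawn here, read from left to right, is a transfer of two hydrogens from an amine borane to a carbonyl group. What do you see at the carbonyl group? C6 carries a double bond to O9, a cyclopropyl group and a pyridine ring, joined through the ring carbon next to the ring nitrogen; this molecule is a ketone. And the other molecule? The amine borane joins B5 to N4: B5 bears three hydrogens, H5 among them, and a formal negative charge, while N4 bears three hydrogens, H4 among them, and a formal positive charge. Which hydrogen ends up where? B5-H5 breaks and H5-C6 forms, as H5 passes from boron to carbon. H4-N4 breaks and H4-O9 forms, as H4 passes from nitrogen to oxygen. C6-O9 drops to a single bond. On the right, you find C6 bearing the former H5 and a hydroxyl group, drawn as a defined stereocentre. The other product is drawn with two hydrogens on each of B5 and N4 and with no formal charges. Every barrier here is an electronic energy at B3LYP-D3(BJ)/def2-SVP; the structures are the gas-phase ones throughout, and a solvent model is laid on them in single-point calculations; a barrier is counted from the separated molecules. For this step the calculation gives a barrier of 3.2 kcal/mol in the gas phase and of 8.2 kcal/mol in a conductor-like polarizable continuum model of toluene; that makes a shift of +5.0 kcal/mol. Taking the 62 counted steps of the class together, this change of medium moves the barrier by +5.3 kcal/mol in the median; +4.6 kcal/mol to +5.9 kcal/mol covers eight of ten steps; this step belongs to those counted and lies within that span. Should a further step of the class come up, to get the barrier in the conductor-like model of toluene, add 5.3 kcal/mol to the one in the gas phase, the margin being 0.7 kcal/mol, the farthest that the span runs from its median; such a margin leaves the continuum model's own error aside. This step's barrier by the rule is 3.2 kcal/mol plus 5.3 kcal/mol, which is 8.5 kcal/mol, while the conductor-like model of toluene gives 8.2 kcal/mol; the gap, 0.3 kcal/mol, lies inside the margin; the barrier in the gas phase, left as it is, lies 5.0 kcal/mol from the value computed in the conductor-like model of toluene.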